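The case discussed here sets `C[CH2:10][CH:12](C)[NH:3][N:5]=O>>[H]/[N:3]=[CH:12]/C.C[CH2:10][N:5]=O` as the first reaction beside `C[NH:9][CH:2]=O.C[CH2:7][O:8]N>>C[NH:9][CH2:7]C.N[O:8][CH:2]=O` as the second.

Four atoms are labelled in the nitroso compound `C[CH2:10][CH:12](C)[NH:3][N:5]=O`. C10 is the methylene carbon of an ethyl group. C12 is the methine carbon to which that ethyl group is attached; it also bears a methyl group, one hydrogen and the nitrogen N3. N3 is an amine nitrogen with one hydrogen, bound to C12 on one side and to N5 on the other. N5 is the nitrogen of the nitroso group, doubly bound to an oxygen that carries no label. Four atoms are labelled in the second reaction as well, spread over two molecules. In the amide `C[NH:9][CH:2]=O`, N9 is the nitrogen, bearing a methyl group and one hydrogen, and C2 is the formyl carbon, bound to N9, doubly bound to an unlabelled oxygen and carrying one hydrogen. In its partner `C[CH2:7][O:8]N`, C7 is the methylene carbon of an ethyl group, and O8 is the oxygen bound to C7 on one side and to an amino group on the other.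

What changes in the nitroso compound can be read from the two sides of its arrow. C12-C10 breaks, which takes the ethyl group off the branched chain. N3-N5 breaks as well, which parts the amine nitrogen from the nitroso nitrogen. C10-N5 forms, and the ethyl group now stands on the nitroso nitrogen. C12-N3 rises to a double bond. Two molecules leave: the imine `[H]/[N:3]=[CH:12]/C`, in which the hydrogen on N3 and the hydrogen and methyl group on C12 stay where they were, and nitrosoethane `C[CH2:10][N:5]=O`, which holds the ethyl group and the nitroso group. At the end there is a carbon-nitrogen double bond that was absent at the start, and the skeleton of four carbons has been divided into two fragments of two carbons each. The atoms C10, C12, N3 and N5 form a ring of four atoms at the transition state.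

In the amide and its partner, two bonds break and two bonds form. C7-O8 breaks, which frees the ethyl group from the oxygen, and N9-C2 breaks, which frees the formyl group from the amide nitrogen. C7-N9 forms, and O8-C2 forms. The ethyl group and the formyl group have changed partners. The nitrogen N9 ends in `C[CH2:7][NH:9]C`, an amine bearing a methyl group and an ethyl group, with its hydrogen in place. The oxygen O8 ends in `N[O:8][CH:2]=O`, where the formyl carbon C2 is bound to the oxygen that still carries the amino group. The carbon-oxygen double bond of the formyl group appears on both sides of the arrow, and so does the amino group on O8. What is new at the end is an amine where an amide stood, and a formyl group on oxygen where one stood on nitrogen. The atoms C7, O8, C2 and N9 form a ring of four atoms at the transition state.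

Read side by side, the drawings show several likenesses. In both reactions the reacting atoms form a ring of four atoms at the transition state, both end with two molecules, and in both an ethyl group ends on a nitrogen. The contrasts are as plain. The ring of the first reaction holds two carbons and two nitrogens; that of the second holds two carbons, one nitrogen and one oxygen. A carbon-carbon bond breaks in the first reaction, whereas a carbon-oxygen bond and a carbon-nitrogen bond break in the second. A new double bond appears in the first reaction alone. Counting what stands to the left of each arrow, the second reaction starts from two molecules, the first reaction from one; in neither is a hydrogen among the atoms whose bonds form or break.

The level is ωB97M-V/def2-TZVP on geometries from B3LYP-D3(BJ)/def2-SVP in the gas phase throughout; the first reaction's barriers are counted from the minimum at the reactant end of the path, the second's from the separated molecules. Temperature 298.15 K; zero-point and thermal terms from a frequency calculation at B3LYP-D3(BJ)/def2-SVP.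

The barrier of the first reaction, kind by kind, in kcal/mol: 77.6 (electronic energy), 74.0 (with zero-point energy), 74.1 (enthalpy), 74.1 (free energy, harmonic, 1 atm), 73.9 (free energy, low modes after Grimme, 1 M).

From electronic energy to free energy, the second reaction's barrier in kcal/mol reads 76.6 (electronic energy), 76.5 (zero-point energy added), 75.7 (enthalpy), 89.1 (free energy, harmonic, 1 atm), 87.6 (free energy, low modes after Grimme, 1 M).

From 1 atm to 1 M: the second reaction's free-energy barrier, in which two molecules become one saddle point, falls by 1.9 kcal/mol at 298.15 K (RT ln 24.46); the first reaction's, in which one species goes in, stays as it is. Apart from the standard state, the last step moves the first reaction's barrier by -0.2 and the second's by +0.4 kcal/mol: the low modes' treatment after Grimme.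

The nitroso compound yields two molecules while the amide and its partner exchange groups, and for these two changes zero-point energy shifts the first reaction's barrier by -3.6 and the second reaction's by -0.1 kcal/mol; 3.5 kcal/mol lies between the two steps, and the lower one is the first reaction's. Both saddle points hold a ring of four reacting atoms, and in the calculation the two barriers, within 1.0 kcal/mol of each other in electronic energy, lie 13.7 kcal/mol apart in free energy (low modes after Grimme, 1 M), the second reaction's the higher. On the left of one arrow stands a lone nitroso compound, on the left of the other an amide beside its partner. Zero-point energy changes the first reaction's barrier less the second's by -3.5, the step to enthalpy by +0.9, the step to free energy by -13.4 and the last step by +1.3 kcal/mol: -14.7 kcal/mol in all, from +1.0 kcal/mol in electronic energy to -13.7 kcal/mol in free energy (low modes after Grimme, 1 M); a plus raises the first reaction's barrier against the second's. No other step moves the gap as far as the step to free energy does; the parts of the step to free energy and of the last step have opposite signs.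

One molecule enters the first reaction and two enter the second, and for the passage of each to its saddle point from enthalpy to free energy (harmonic, 1 atm) the second reaction's barrier shifts by +13.4 and the first reaction's by 0.0 kcal/mol; 13.4 kcal/mol lies between the two steps, and the higher one is the second reaction's. At its saddle point the nitroso compound, one molecule at the start, is one structure. The first reaction: translation 0.0, rotation 0.0, vibrations 0.0 kcal/mol: together the step of 0.0 kcal/mol from enthalpy to free energy (harmonic, 1 atm). Across the other arrow, the amide and its partner, two molecules at the start, are one structure at their saddle point. Of the second reaction's step of +13.4 kcal/mol from enthalpy to free energy (harmonic, 1 atm), translation gives +10.8, rotation +5.8, the vibrations -3.2 kcal/mol. For the two molecules of the second reaction and the one of the first, of the two steps from enthalpy to free energy, the motion of whole molecules (translation and rotation) gives +16.6 in the second reaction and 0.0 kcal/mol in the first reaction: in the second reaction the vibrations give back a part of what the lost motion costs. In the present pair the amide and its partner are the two molecules that go in, and the step from enthalpy to free energy is the higher for the reaction from two molecules, as in 100 of 100 pairs of this kind. Two molecules that move and turn freely become one structure at the saddle point; motions of whole molecules become vibrations, entropy is lost, and at 298.15 K that loss raises the free-energy barrier.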